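Can you take me through this step from its structures, and tell me what barrier it has in two kinds of calculation?

Start with what sits at the reacting atoms in the reaction as drawn, `O=C(c1cccc(-[c:8]2[n:6][s:1][c:5](=O)[o:4]2)c1)C(F)(F)F>>O=C(c1cccc([C:8]#[N+:6][S-:1])c1)C(F)(F)F.O=[C:5]=[O:4]`. As drawn, from left to right, this step is a loss of carbon dioxide from a 1,3,4-oxathiazol-2-one to a nitrile sulfide.

The reactant carries a five-membered ring that holds one oxygen, one nitrogen, one sulfur and two carbons. C8 is the ring carbon that bears the benzene ring, and inside the ring it is joined to N6 and O4. C5 is the other ring carbon: it bears a doubly bonded oxygen outside the ring and is joined to S1 and O4. N6 and S1 are joined to each other and carry no substituent. No atom of the reactant bears a formal charge. The benzene ring has a second substituent, meta to C8: a ketone carbonyl with a trifluoromethyl group on it. That group appears unchanged on both sides of the arrow.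

Now the bonds. Two bonds break: C8-O4 and S1-C5. Between them they split the ring into two fragments: C8, N6 and S1 in one, and C5 and O4 with the carbonyl oxygen in the other. No bond forms between atoms that were apart, and the nitrogen-sulfur bond stands in both drawings. The first fragment is `O=C(c1cccc([C:8]#[N+:6][S-:1])c1)C(F)(F)F`: C8 bears the benzene ring and a triple bond to N6, N6 has a formal positive charge, and S1 is terminal with a formal negative charge. The second fragment is carbon dioxide, `O=[C:5]=[O:4]`, in which C5 has a double bond to O4 as well as to its carbonyl oxygen.

Counted from the reactant at its lowest located minimum: electronic energies, gas phase, geometries from B3LYP-D3(BJ)/def2-SVP throughout. At B3LYP-D3(BJ)/def2-SVP this step's barrier is 35.1 kcal/mol, at ωB97M-V/def2-TZVP 42.9 kcal/mol: a move by +7.8 kcal/mol. Over 97 steps of the class, computed alike, that change has a median of +7.5 kcal/mol; its middle eight tenths run from +6.5 kcal/mol to +8.0 kcal/mol: this step lies inside that span. A next step of this class computed alike: its barrier at B3LYP-D3(BJ)/def2-SVP plus the class's median, give or take 1.0 kcal/mol, is what to expect at ωB97M-V/def2-TZVP: it held in eight of ten or more of these steps. On this step itself 35.1 kcal/mol with the median added gives 42.6 kcal/mol, 0.3 kcal/mol from the 42.9 kcal/mol at ωB97M-V/def2-TZVP: within that allowance.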